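`CC(=O)O/[CH:3]=[CH:6]/[CH:4]=[CH2:5].O=C[C:2](Br)=[CH2:1]`

I start with the bonds. C5-C1 forms. C3-C2 forms. Those are the two new bonds between the two molecules. Inside the diene, C5-C4 drops to a single bond, and C6-C3 drops to a single bond. Between them, C4-C6 rises to a double bond. In the other molecule, C1-C2 drops to a single bond.

Now I place the atoms. The diene is `CC(=O)O/[CH:3]=[CH:6]/[CH:4]=[CH2:5]`. C3 bears the acetoxy group, and C5 is the free methylene end. Its partner is `O=C[C:2](Br)=[CH2:1]`. C2 bears both the bromine and the aldehyde group, and C1 is a methylene end. I join methylene to methylene and substituted carbon to substituted carbon. That gives `CC(=O)O[C@@H:3]1[CH:6]=[CH:4][CH2:5][CH2:1][C@:2]1(Br)C=O`, a cyclohexene in which C3 and C2 are neighbours and both are stereocentres.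

What does the saddle point look like? The reacting atoms form a ring of six atoms there. The diene is s-cis and the approach is endo.

I fix my convention before I touch any energy: energies are given in electronic energy at B3LYP-D3(BJ)/def2-SVP in the gas phase, unless something else is named, and a barrier is counted from the separated molecules. The saddle point and the minima on both sides were optimised at that level. Every other level is a single point on those geometries.

How high is the climb at the geometry's own level? I get a barrier of 5.9 kcal/mol in electronic energy above the separated molecules at B3LYP-D3(BJ)/def2-SVP in the gas phase. What does the step release? I find a reaction energy in electronic energy between the separate, relaxed molecules of the two sides at B3LYP-D3(BJ)/def2-SVP in the gas phase that comes to -46.6 kcal/mol.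

How far does the barrier differ at the other levels? I begin with the closest name. On those geometries comes a barrier of 17.4 kcal/mol in electronic energy above the separated molecules at B3LYP/def2-SVP//B3LYP-D3(BJ)/def2-SVP in the gas phase. Against the home level, in electronic energy in the gas phase, the change from B3LYP-D3(BJ)/def2-SVP to B3LYP/def2-SVP//B3LYP-D3(BJ)/def2-SVP raises the barrier, counted from the separated molecules, by 11.5 kcal/mol.

Next I change the basis set only. That brings a barrier of 5.7 kcal/mol in electronic energy above the separated molecules at B3LYP-D3(BJ)/6-31G(d)//B3LYP-D3(BJ)/def2-SVP in the gas phase. Here in electronic energy in the gas phase, the change from B3LYP-D3(BJ)/def2-SVP to B3LYP-D3(BJ)/6-31G(d)//B3LYP-D3(BJ)/def2-SVP moves the barrier, counted from the separated molecules, by 0.2 kcal/mol, which counts as about the same.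

I move on through the remaining names. One level has a barrier of 9.6 kcal/mol in electronic energy above the separated molecules at M06-2X/6-31G(d)//B3LYP-D3(BJ)/def2-SVP in the gas phase. For it, in electronic energy in the gas phase, the change from B3LYP-D3(BJ)/def2-SVP to M06-2X/6-31G(d)//B3LYP-D3(BJ)/def2-SVP raises the barrier, counted from the separated molecules, by 3.7 kcal/mol. Its energy balance is a reaction energy in electronic energy between the separate, relaxed molecules of the two sides at M06-2X/6-31G(d)//B3LYP-D3(BJ)/def2-SVP in the gas phase that comes to -51.5 kcal/mol.

Two levels are left. For one of them, in electronic energy in the gas phase, the change from B3LYP-D3(BJ)/def2-SVP to PBE0-D3(BJ)/def2-TZVP//B3LYP-D3(BJ)/def2-SVP raises the barrier, counted from the separated molecules, by 2.3 kcal/mol. For the other, in electronic energy in the gas phase, the change from B3LYP-D3(BJ)/def2-SVP to ωB97X-D/def2-SVP//B3LYP-D3(BJ)/def2-SVP raises the barrier, counted from the separated molecules, by 4.3 kcal/mol.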